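On seeing the structures, the forecaster thought of the two ester groups on the diazo carbon. The step in question is `COC(=O)[C:5](C(=O)OC)=[N+:6]=[N-:8].c1cc([C:7]#[CH:2])co1>>COC(=O)[C:5]1(C(=O)OC)[N:6]=[N:8][CH:2]=[C:7]1c1ccoc1`. As drawn, from left to right, this step is a 1,3-dipolar cycloaddition of a diazo compound to an alkyne. Partner A is `COC(=O)[C:5](=[N+:6]=[N-:8])C(=O)OC`, which bears C5, N6 and N8, and partner B is `[CH:2]#[C:7]c1ccoc1`, which bears C2 and C7. As drawn, C5 carries both methyl ester groups and stands at one end of the diazo unit, N6 carries a formal positive charge in its middle, and N8 carries a formal negative charge at its other end. In partner B, C7 carries the furan ring and C2 carries a hydrogen. The new bonds are C5-C7 and N8-C2, and they close a ring of five atoms. In the product, C5-N6 is drawn as a single bond, while N6-N8 and C7-C2 are both drawn as double bonds.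

The forecaster reasoned that the esters would stabilize the dipole by spreading the negative charge of the diazo carbon. A dipole stabilized in this way should react less readily than an unsubstituted diazoalkane, and the barrier should lie on the high side. The forecaster judged that the furan ring would activate the alkyne only moderately. The forecaster concluded with one figure for the barrier from these two points. For the geometry, the forecaster expected the two esters on C5 to keep C5-C7 the longer contact at the transition state. The forecaster reasoned that N8-C2 would be the shorter contact, between two unencumbered atoms. Both distances should remain well away from their final lengths, while the alkyne would already be bent. The forecaster therefore judged that the transition state should stand in the central region of the path.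

The geometry of the saddle point is the place to begin. The optimised structure has a C5-C7 distance of 2.37 Å at the transition state. The forecast of 2.40 Å for C5-C7 proved 0.03 Å too long, which counts as a hit. The other new contact appears in the same structure as an N8-C2 distance of 2.00 Å. The forecast of 2.28 Å for N8-C2 proved 0.28 Å too long. The closed ring has a C5-C7 distance of 1.51 Å at the product end of the path and an N8-C2 distance of 1.41 Å.

The saddle point can also be read through its bonding, and by bond order is meant the Wiberg bond order in the IAO basis, by charge the IAO charge, at B3LYP-D3(BJ)/def2-SVP. The two new contacts show C5-C7 with a bond order of 0.25 at the transition state and N8-C2 with a bond order of 0.42. Among the bonds already present, the same structure has C5-N6 with a bond order of 1.18, C7-C2 with a bond order of 2.40 and N6-N8 with a bond order of 2.27. C5-C7 has made 25% of its change in bond order, and N8-C2 has made 37% of its change in bond order. On average the two forming bonds stand at 31% of their change in bond order. On the look of the saddle point, the blind forecast that the transition state would be central does not hold: the transition state is early. Along the path the bonds change in one stage.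

The electrons are the next question. Between the partners, partner A has taken up 0.04 e of charge at the transition state, and partner B has given up 0.04 e of charge at the transition state. On partner A, the comparison at the diazo carbon is C5 with a charge of -0.17 e at the reactant end of the path beside C5 with a charge of -0.09 e at the transition state. On partner B, the comparison at the terminal alkyne carbon is C2 with a charge of -0.24 e at the reactant end of the path beside C2 with a charge of -0.20 e at the transition state. In the computed frontier orbitals, partner A has the HOMO of partner A at -7.2 eV at B3LYP-D3(BJ)/def2-SVP and the LUMO of partner A at -2.3 eV at B3LYP-D3(BJ)/def2-SVP. Partner B has the HOMO of partner B at -6.4 eV at B3LYP-D3(BJ)/def2-SVP and the LUMO of partner B at -0.5 eV at B3LYP-D3(BJ)/def2-SVP. Across the two partners, the gap from the HOMO of partner B to the LUMO of partner A at B3LYP-D3(BJ)/def2-SVP, 4.1 eV, is smaller than the gap from the HOMO of partner A to the LUMO of partner B at B3LYP-D3(BJ)/def2-SVP, 6.7 eV.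

The energy of the climb remains. The setting, unless another is named: electronic energy, ωB97M-V/def2-TZVP//B3LYP-D3(BJ)/def2-SVP, the gas phase, with a barrier measured from the complex of the two partners. Reshaping each partner for the saddle point has a price: the electronic distortion energy of partner A at B3LYP-D3(BJ)/def2-SVP in the gas phase, 25.8 kcal/mol, is larger than that of partner B, 12.3 kcal/mol. On the energy balance, the 25.8 kcal/mol of electronic energy to distort partner A, the 12.3 kcal/mol of electronic energy to distort partner B and the electronic interaction energy of -22.2 kcal/mol between them add up to the barrier of 15.9 kcal/mol in electronic energy above the separated molecules at B3LYP-D3(BJ)/def2-SVP in the gas phase. The closure of the ring comes with a -34.4 kcal/mol reaction energy between the minima at the two ends of the path, in electronic energy at ωB97M-V/def2-TZVP//B3LYP-D3(BJ)/def2-SVP in the gas phase. For the climb itself, the calculation arrives at a barrier of 31.2 kcal/mol above the complex of the two partners, in electronic energy at ωB97M-V/def2-TZVP//B3LYP-D3(BJ)/def2-SVP in the gas phase. The blind forecast of 21.0 kcal/mol for the barrier in electronic energy above the complex of the two partners at ωB97M-V/def2-TZVP//B3LYP-D3(BJ)/def2-SVP in the gas phase proved 10.2 kcal/mol too low.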